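`C[N+:6](=[CH2:2])[N-:5]C(=O)C(F)(F)F.FC(F)C[C:4]#[CH:8]>>C[N:6]1[CH2:2][C:4](CC(F)F)=[CH:8][N:5]1C(=O)C(F)(F)F`

`CCC(=O)[N-:5][N+:6](C)=[CH2:2].FC(F)C[C:4]#[CH:8]>>CCC(=O)[N:5]1[N:6](C)[CH2:2][C:4](CC(F)F)=[CH:8]1`

Read from left to right, both reactions drawn here are of one class: each is a 1,3-dipolar cycloaddition of an azomethine imine to an alkyne.

A single group is changed between the two drawings: the trifluoromethyl member carries a trifluoromethyl group on the carbonyl carbon of its acyl unit, and the ethyl member carries an ethyl group at that same place. Each azomethine imine is built on a chain of three atoms, C2, N6 and N5. C2 is a methylene end doubly bonded to N6, N6 bears a methyl group and a formal positive charge, and N5 bears a formal negative charge and the acyl unit. The carbonyl carbon is bonded to N5, a reacting atom, and keeps its bonds as drawn; the changed group stands on that carbon, one atom removed from N5 and outside the new ring. The alkyne is the same molecule in both reactions: a terminal alkyne in which C8 carries hydrogen and C4 carries a methylene linked to a carbon with two fluorine atoms. Two bonds form in both reactions, C2-C4 and N5-C8, and no bond breaks as drawn. C2-N6 drops to a single bond, and C4-C8, a triple bond in the alkyne, stands as a double bond in the product. Each product is neutral and holds a five-membered ring with two bonded nitrogen atoms and one carbon-carbon double bond. The acyl unit stays on N5, the methyl group on N6 and the fluorinated side chain on C4.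

One set of geometries, from B3LYP-D3(BJ)/def2-SVP, serves both kinds of energy, and the harmonic frequencies come from there too; every barrier below is computed at B3LYP-D3(BJ)/def2-SVP in the gas phase; both members' barriers are counted from the separated molecules; two barriers that lie 1.0 kcal/mol or less apart count as too close to call; the free energies are for 298.15 K, each molecule taken as an ideal gas at 1 atm; from two separated molecules a barrier in free energy also counts the free motion that is lost when the two move as one at the saddle point, which the electronic energy leaves out.

In electronic energy the calculation gives 5.3 kcal/mol for the trifluoromethyl member and 6.9 kcal/mol for the ethyl member, a gap of 1.6 kcal/mol with the trifluoromethyl member as the lower.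

For the trifluoromethyl member the barrier in free energy is 20.0 kcal/mol, for the ethyl member it is 21.3 kcal/mol, a gap of 1.3 kcal/mol with the trifluoromethyl member as the lower.

With the change of the kind of energy the trifluoromethyl member's barrier moves by +14.7 kcal/mol and the ethyl member's by +14.4 kcal/mol; the gap, the ethyl member's barrier less the trifluoromethyl member's, goes from +1.6 kcal/mol to +1.3 kcal/mol: a move of 0.3 kcal/mol.

Over 150 counted pairs, made of 171 reactions of this class, the same change of the kind of energy moves a barrier by 13.8 kcal/mol in the median and a pair's gap by 0.6 kcal/mol, sizes without sign; eight of ten gaps move by 1.0 kcal/mol or less; 104 of the pairs have a gap that is called in electronic energy: in free energy the order is kept in 91 of these, turned round in none and too close to call in 13; this pair is one of those counted.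

When a further pair of the class is taken up, what the gap is in electronic energy serves as the estimate in free energy, and eight of ten stay within 1.0 kcal/mol of that; a barrier by itself moves by 13.8 kcal/mol in the median, at least twice as far as a gap (0.6 kcal/mol); the 1.0 kcal/mol comes from the spread of the gaps' moves and says nothing of the error of the harmonic treatment.

Here the gap moves by 0.3 kcal/mol, which is within the allowance of 1.0 kcal/mol; the trifluoromethyl member has the lower barrier in electronic energy and in free energy alike: the order holds.

How often such an estimate holds was counted on some computed cases of the class; for further cases it may hold less often.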